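At the reactant end of the path, before any bond has started to change, the step is drawn as `O=[C:9]=[CH2:4].CC(C)(C)OC[CH:3]=[O:6]>>CC(C)(C)OC[C@H:3]1[CH2:4][C:9](=O)[O:6]1`.

As drawn, from left to right, this step is a [2+2] cycloaddition of a ketene with a carbonyl compound to a beta-lactone.

What are the two molecules? The ketene, `O=[C:9]=[CH2:4]`, is the parent compound, with three heavy atoms in a row: an oxygen, the central carbon C9 and the methylene carbon C4. C9 carries a double bond to each of its two neighbours and no hydrogen. C4 carries two hydrogens beside its double bond to C9. The partner, `CC(C)(C)OC[CH:3]=[O:6]`, is an aldehyde. Its carbonyl carbon C3 holds a double bond to O6, one hydrogen and a methylene group.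

What stands on and next to the reacting atoms? The methylene group on C3 is joined through an ether oxygen to a tert-butyl group, so C3 bears a tert-butoxymethyl substituent. O6 bears nothing beyond its bond to C3. On the ketene side, C4 bears hydrogens alone, and C9 bears its own oxygen.

Which bonds form? Two bonds form, and each joins one molecule to the other. C4-C3 forms between the methylene carbon of the ketene and the aldehyde carbon. C9-O6 forms between the central carbon of the ketene and the aldehyde oxygen.

What becomes of the bonds already there? C4-C9 drops to a single bond. C3-O6 drops to a single bond. Each of these two pairs of atoms stays connected, and no bond breaks in this step. All three hydrogens stay on their carbons.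

What does each reacting atom gain? C3 goes from three neighbours to four, and C4 does the same. C9 goes from two neighbours to three. O6 goes from one neighbour to two.

What comes out? The product is `CC(C)(C)OC[C@H:3]1[CH2:4][C:9](=O)[O:6]1`. It holds a four-membered ring of three carbons and one oxygen. Going round that ring, the atoms run C3, C4, C9, O6 and back to C3. C9 is now a carbonyl carbon, with its double-bonded oxygen outside the ring. C3 keeps its hydrogen and its tert-butoxymethyl substituent, and as drawn it is a stereocentre, written with one configuration.

A bond's progress is the share made of its change in Wiberg bond order from end to end of the path; the energies, electronic, in the gas phase, at B3LYP-D3(BJ)/def2-SVP, count from the complex of the two partners. The step has a barrier of 28.2 kcal/mol and a reaction energy of -26.2 kcal/mol. The saddle point in numbers: C4-C3 2.33 Å (bond order 0.36) and C9-O6 1.67 Å (bond order 0.55).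

At the saddle point the two forming bonds have come 44% of their way on the mean; its class, 342 steps computed alike, has a median of 34%, with eight of ten from 29% to 41%: this step lies over the upper end of that span. Cut in two at their median reaction energy, -30.7 kcal/mol, these steps part so: the more downhill half has its saddle points at a median of 32%, the other half at 36%: 4 points apart, the more downhill half the less far along, but step by step the tie is weak (a correlation of +0.33 between reaction energy and progress; under +0.50): in this class the two halves do not part clearly; this step is of the less downhill half. Its class beside two others computed alike, in the order of their median reaction energies; each gives that median and the median of how far the bonds have come at the saddle points: 258 steps of the kind a 1,3-dipolar cycloaddition of an azomethine ylide to an alkene: -43.0 kcal/mol, 27%; this step's own class, 342 steps: -30.7 kcal/mol, 34%; 44 steps of the kind a loss of carbon dioxide from a 1,3,4-oxathiazol-2-one to a nitrile sulfide: +8.6 kcal/mol, 62%. Eight of ten or more of the steps of this step's class keep within 7 points of its median; allow for as much on a next step of the class.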